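`O=[N+]([O-])c1ccc([C:7]#[N+:9][O-:6])cc1.C[C:4]1=[CH:2]C1>>C[C@@:4]12C[C@@H:2]1[O:6][N:9]=[C:7]2c1ccc([N+](=O)[O-])cc1`

`[CH:7]#[N+:9][O-:6].C[C:4]1=[CH:2]C1>>C[C@@:4]12C[C@@H:2]1[O:6][N:9]=[CH:7]2`

The pair shown is made of two reactions of a single class: from left to right as drawn, a 1,3-dipolar cycloaddition of a nitrile oxide to an alkene each time.

What stays the same in both reactions is the alkene on the left-hand side: a three-membered carbon ring with its double bond between C4 and C2, a methyl group on C4 and a hydrogen atom on C2. The second molecule on the left-hand side, in the 4-nitrophenyl member and in the hydrogen member alike, is a nitrile oxide with the atoms C7, N9 and O6 in a chain, a triple bond C7-N9, a positive formal charge on N9 and a negative one on O6. The right-hand side of each reaction is one molecule with two fused rings: the three-membered ring and a new five-membered ring of C4, C7, N9, O6 and C2, the two sharing the C4-C2 bond. Two bonds form, C7-C4 and O6-C2. The triple bond C7-N9 is gone, and a double bond joins these atoms on the right-hand side; the double bond C4-C2 drops to a single bond. The formal charges on N9 and O6 are absent from the right-hand side. The one group changed is the group on C7: a 4-nitrophenyl group in the 4-nitrophenyl member, a hydrogen atom in the hydrogen member. On both sides of each reaction that group sits directly on C7, an atom whose bonds change. In the 4-nitrophenyl member, the nitro group is on the ring carbon opposite the one bonded to C7.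

Reaction energies are ranked with their signs, the more negative being the lower, and not ranked at 1.0 kcal/mol or less apart; for both members the reaction energy is taken between the separate, relaxed molecules of the two sides, right-hand side less left-hand side; the reaction energies compared are electronic ones, for the gas phase; the structures of reactants and products were optimised once, at B3LYP-D3(BJ)/def2-SVP, and both levels use them. For the reaction energy at B3LYP/def2-SVP the calculation returns -58.7 kcal/mol for the 4-nitrophenyl member and -60.7 kcal/mol for the hydrogen member; the difference comes to 2.0 kcal/mol, and the lower value belongs to the hydrogen member. The 4-nitrophenyl member has a reaction energy of -66.5 kcal/mol at B3LYP-D3(BJ)/def2-SVP, the hydrogen member one of -65.5 kcal/mol: too close to call, the difference being 1.0 kcal/mol. The hydrogen member's reaction energy less the 4-nitrophenyl member's equals the energy of an exchange on paper, in which the hydrogen member's reaction runs forwards and the 4-nitrophenyl member's backwards. Between B3LYP/def2-SVP and B3LYP-D3(BJ)/def2-SVP the shifts in reaction energy are -7.8 kcal/mol for the 4-nitrophenyl member, -4.8 kcal/mol for the hydrogen member; with its sign, the difference is -2.0 kcal/mol before and +1.0 kcal/mol after the change, 3.0 kcal/mol apart. Within the class (865 counted pairs from 961 reactions), the median sizes are 7.4 kcal/mol for the shift of a reaction energy and 0.6 kcal/mol for the change of a difference; in eight pairs out of ten the change stays at 1.3 kcal/mol or less; ranking is possible at B3LYP/def2-SVP for 597 pairs: at B3LYP-D3(BJ)/def2-SVP the ranking comes out the same in 528, opposite in 8, too close to call in 61; this pair was itself counted. Looking ahead to the next pair of this class, no correction is applied: the difference at B3LYP/def2-SVP is taken over at B3LYP-D3(BJ)/def2-SVP, and eight times out of ten that misses by 1.3 kcal/mol or less; the lower member stays the lower in 528 of 597 pairs that can be ranked; the 0.6 kcal/mol of a difference compares with 7.4 kcal/mol for a reaction energy on its own: at least double; whether either level is right in itself, these counts do not say. Carried over unchanged, this pair's difference would be off by 3.0 kcal/mol, outside the 1.3 kcal/mol allowed; and a ranking is possible at B3LYP/def2-SVP (the hydrogen member lower) but not at B3LYP-D3(BJ)/def2-SVP.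

How often such an estimate holds was counted on some computed cases of the class; for further cases it may hold less often.

With the geometries unchanged, a better level, ωB97M-V/def2-TZVP, gives reaction energies of -73.7 kcal/mol for the 4-nitrophenyl member and -71.8 kcal/mol for the hydrogen member.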